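`O=c1o[c:7](-c2ccccc2)[cH:6][cH:4][cH:8]1.CS[C:2]#[CH:3]>>CS[C:2]1=[CH:3][C@H:8]2C(=O)O[C@:7]1(c1ccccc1)[CH:6]=[CH:4]2`

`O=c1o[c:7](-c2ccccc2)[cH:6][cH:4][cH:8]1.Cl[C:2]#[CH:3]>>O=C1O[C@@:7]2(c3ccccc3)[CH:6]=[CH:4][C@@H:8]1[CH:3]=[C:2]2Cl`

The two reactions shown share their class: either one, taken from left to right as drawn, is a Diels-Alder reaction of a 2-pyrone with an alkyne.

Both reactions start from one and the same pyrone, a six-membered ring of the carbonyl carbon, the ring oxygen, C7, C6, C4 and C8, with a phenyl group on C7. On the left-hand side of the methylthio member and of the chloro member, this pyrone stands beside a terminal alkyne, whose triple bond joins C2 and C3 and whose C3 carries a hydrogen. On the right-hand side of each stands one molecule, a bicyclic lactone. It has two bonds that the left-hand side lacks: C8-C3 and C7-C2. No bond between two atoms is gone. C3-C2, triple on the left-hand side, is a double bond on the right-hand side. C4-C6 rises to a double bond, and C8-C4 and C6-C7 each drop to a single bond. C7 and C8 are the two bridgeheads of the product, joined by three bridges: C6 and C4; C2 and C3; the ring oxygen and the carbonyl carbon. The one group that is changed sits on C2: a methylthio group, bound through sulfur, in the methylthio member, a chlorine atom in the chloro member. On the left-hand side it stands on an alkyne carbon, directly on an atom whose bonds change. On the right-hand side it stands on that same atom, C2, which is bonded to C7 and C3 and lies two bonds from C8.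

Neither the level nor the medium changes: each number is a reaction energy at B3LYP-D3(BJ)/def2-SVP in the gas phase; the four numbers rest on the structures optimised at B3LYP-D3(BJ)/def2-SVP, on which the harmonic frequencies are computed at the same level; lower means further towards the negative; at 1.0 kcal/mol or less apart, two reaction energies are too close to call; one definition serves both members: right-hand side less left-hand side, taken between the separate, relaxed molecules of the two sides; free energy is meant at 298.15 K, with each molecule as an ideal gas at 1 atm; where two molecules become one, the free motion of two is traded for vibration in one, and the entropy so lost puts the reaction energy in free energy above the electronic one. In electronic energy, -34.6 kcal/mol is computed as the reaction energy of the methylthio member, -37.3 kcal/mol as that of the chloro member: a difference of 2.7 kcal/mol, and the chloro member lies lower. In free energy the reaction energy of the methylthio member is -15.8 kcal/mol and that of the chloro member -20.8 kcal/mol, so that the chloro member lies 5.0 kcal/mol lower. The chloro member's reaction energy less the methylthio member's equals the energy of an exchange on paper, in which the chloro member's reaction runs forwards and the methylthio member's backwards. The shifts from electronic energy to free energy are +18.8 kcal/mol (the methylthio member) and +16.5 kcal/mol (the chloro member); the difference reads -2.7 kcal/mol in electronic energy and -5.0 kcal/mol in free energy and so changes by 2.3 kcal/mol. The count for this class covers 533 pairs built from 315 reactions: a reaction energy shifts by 17.9 kcal/mol in the median, a difference by 0.6 kcal/mol (sizes only); eight in ten differences change by 1.9 kcal/mol at most; of 414 pairs with a lower member in electronic energy, that member is still the lower in free energy in 359, the other one in 2, and the call is too close in 53; this pair was itself counted. If a further pair from the class is to be judged, estimate the difference in free energy by the one in electronic energy; eight times out of ten the two lie within 1.9 kcal/mol; the ranking is kept in 359 of 414 ranked pairs; one reaction energy alone shifts by 17.9 kcal/mol in the median, at least double the 0.6 kcal/mol of a difference; whether the harmonic treatment is right in itself, these counts do not say. Carried over unchanged, this pair's difference would be off by 2.3 kcal/mol, outside the 1.9 kcal/mol allowed; in electronic energy as in free energy, the lower reaction energy belongs to the chloro member.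

How often such an estimate holds was counted on some computed cases of the class; for further cases it may hold less often.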